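Look at the reactant first, `C[NH:8][C:6](=O)[N:3]=[CH2:7]`, and see what sits on the reacting atoms. C6 is a carbonyl carbon. On one side it carries N8, a nitrogen with one hydrogen and one methyl group. On the other side it carries N3, and N3 is doubly bonded to C7, a terminal methylene carbon. Now look at the product, `C[NH:8][CH2:7][N:3]=[C:6]=O`. N8 still has its methyl group and its hydrogen, but it is now attached to C7. The list of changes is short. C7-N8 forms. N8-C6 breaks. C7-N3 drops to a single bond, and N3-C6 rises to a double bond, which leaves an isocyanate group at the end of the chain. How many atoms take part? Four: C6, N3, C7 and N8, and at the transition state the reacting atoms form a ring of four atoms.

What would you say from the structures alone? A forecaster who saw no number tried this. The forecaster reasoned that the lone pair on N8 would reach for the imine carbon and push electron density onto N3. It reasoned that this density would then let N3 drive N8 off the carbonyl carbon, so bond making should come ahead of bond breaking. The forecaster pictured a single transition state with two recognizable stages along the path. It thought the small ring and the loss of the amide-type conjugation should cost energy, and it thought the nucleophilic nitrogen and the electrophilic imine carbon should give some of that back. With both bonds partly changed at the saddle point, the forecaster expected a transition state in the middle of the path.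

Now walk the path with me. Two conventions come up front. For the energies, what follows is electronic energy at B3LYP-D3(BJ)/def2-SVP in the gas phase wherever nothing else is named, with each barrier counted from the minimum at the reactant end of the path. For the bonds, charges are IAO charges and bond orders are Wiberg bond orders in the IAO basis.

Where do the atoms stand at the reactant end of the stretch? Watch the distance from the methylene carbon to the amine nitrogen: at 1% of the stretch of the path in which the bonds change the electronic energy at B3LYP-D3(BJ)/def2-SVP in the gas phase is 21.6 kcal/mol above the minimum at the reactant end of the path, with C7-N8 at 2.48 Å (bond order 0.04), N8-C6 at 1.40 Å (1.09).

Where is the top? In the calculation the transition state comes at 41% of the stretch of the path in which the bonds change. On its position, the blind forecast that the transition state would be central holds: judged by how far the bond changes have come, the transition state is central.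

How high is it? The computed path has a barrier in electronic energy above the minimum at the reactant end of the path at B3LYP-D3(BJ)/def2-SVP in the gas phase that comes to 49.6 kcal/mol. A second level on the same geometries yields a barrier in electronic energy above the minimum at the reactant end of the path at ωB97M-V/def2-TZVP//B3LYP-D3(BJ)/def2-SVP in the gas phase that comes to 49.7 kcal/mol. Set against that height, the blind forecast of 35.0 kcal/mol for the barrier in electronic energy above the minimum at the reactant end of the path at B3LYP-D3(BJ)/def2-SVP in the gas phase was 14.6 kcal/mol too low.

Next, keep your eye on the same two bonds on the product side of the top: at 74% of the stretch of the path in which the bonds change the electronic energy at B3LYP-D3(BJ)/def2-SVP in the gas phase is 33.3 kcal/mol above the minimum at the reactant end of the path, with C7-N8 at 1.52 Å (bond order 0.93), N8-C6 at 1.77 Å (0.46).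

Which of the two bonds moves when? For the new bond, C7-N8 reaches half of its change at 42% of the stretch of the path in which the bonds change. For the old one, N8-C6 reaches half of its change at 61% of that stretch. The sequence: the blind forecast that C7-N8 would change before N8-C6 along the path has the numbers leaning for it: they put C7-N8 ahead, though not by enough on every measure for a firm call.

And does the path divide into parts? The forecast that the path would run in two stages does not hold: along the path the bonds change in one stage.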